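A: One bond has to be made in `CC(=O)c1ccc([C:3](=[CH2:1])[N-:4][N+:8]#[C:2]C)cc1>>CC(=O)c1ccc([C:3]2=[N:4][N:8]=[C:2](C)[CH2:1]2)cc1`: C2-C1. No bond breaks outright.

B: What else differs between the two drawings?

A: C3-C1 drops to a single bond, and N4-C3 rises to a double bond. C2-N8 is drawn triple on the left and double on the right. N4 and N8 carry formal charges in the reactant and none in the product.

B: And the ring?

A: C1, C3, N4, N8 and C2 make up a five-membered ring, with the aryl group and its acetyl substituent on C3 and the methyl group on C2.

B: Give the step its name.

A: The step drawn here, read from left to right, is a 1,5-electrocyclisation of an N-vinyl nitrile imine.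

B: Where do the structures come from?

A: The saddle point and the minima on both sides were optimised at B3LYP-D3(BJ)/def2-SVP in the gas phase. Every other level here is a single point on those geometries.

B: Two things are open, then. How high is the barrier to closing the ring, and how far does that number differ from level to level?

A: What follows is electronic energy at B3LYP-D3(BJ)/def2-SVP in the gas phase wherever nothing else is named, with each barrier counted from the reactant at its lowest located minimum. Ring closure from `C=C([N-][N+]#CC)c1ccc(C(C)=O)cc1` faces a barrier of 17.5 kcal/mol in electronic energy above the reactant at its lowest located minimum at B3LYP-D3(BJ)/def2-SVP in the gas phase.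

B: And the step as a whole, through to `CC(=O)c1ccc(C2=NN=C(C)C2)cc1`?

A: The calculation arrives at a reaction energy in electronic energy between the separate, relaxed molecules of the two sides at B3LYP-D3(BJ)/def2-SVP in the gas phase that comes to -41.2 kcal/mol.

B: On to the first single point. What does the ring closure cost there?

A: This single point gives a barrier of 15.0 kcal/mol in electronic energy above the reactant at its lowest located minimum at B3LYP-D3(BJ)/6-31G(d)//B3LYP-D3(BJ)/def2-SVP in the gas phase. For the whole step it gives a reaction energy in electronic energy between the separate, relaxed molecules of the two sides at B3LYP-D3(BJ)/6-31G(d)//B3LYP-D3(BJ)/def2-SVP in the gas phase that comes to -46.3 kcal/mol.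

B: How large is the shift?

A: Set against B3LYP-D3(BJ)/def2-SVP, B3LYP-D3(BJ)/6-31G(d)//B3LYP-D3(BJ)/def2-SVP lowers the barrier, counted from the reactant at its lowest located minimum, by 2.5 kcal/mol, both in electronic energy in the gas phase.

B: Now the second single point. What is the barrier?

A: The ring closure comes out with a barrier of 16.2 kcal/mol in electronic energy above the reactant at its lowest located minimum at B3LYP/6-31G(d)//B3LYP-D3(BJ)/def2-SVP in the gas phase.

B: And the whole step?

A: Here the computed value is a reaction energy in electronic energy between the separate, relaxed molecules of the two sides at B3LYP/6-31G(d)//B3LYP-D3(BJ)/def2-SVP in the gas phase that comes to -45.3 kcal/mol.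

B: And the shift for this one?

A: Set against B3LYP-D3(BJ)/def2-SVP, B3LYP/6-31G(d)//B3LYP-D3(BJ)/def2-SVP lowers the barrier, counted from the reactant at its lowest located minimum, by 1.3 kcal/mol, both in electronic energy in the gas phase.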